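`C[c:3]1[n:9][n:7](-c2ccoc2)[c:6](=O)[o:4]1`

A methyl group on C3, a furan ring on N7, joined through a ring carbon one atom removed from the furan oxygen, and a carbonyl oxygen on C6: those are the groups at the reacting atoms in `C[c:3]1[n:9][n:7](-c2ccoc2)[c:6](=O)[o:4]1>>C[C:3]#[N+:9][N-:7]c1ccoc1.O=[C:6]=[O:4]`. As drawn, from left to right, this step is a loss of carbon dioxide from a 1,3,4-oxadiazol-2(3H)-one to a nitrile imine. Left side: one molecule, built on a five-membered ring. Going round it: C3, N9, N7, C6, O4, and back to C3. C3-N9 is drawn as a double bond there. Right side: two molecules. One is an open chain running from the methyl carbon to C3, then through a triple bond to N9, then to N7, which carries the furan ring. N9 has a formal plus charge and N7 a formal minus charge, and the chain is neutral overall. The other molecule is carbon dioxide, with C6 in the middle, double-bonded to O4 and to the carbonyl oxygen. Two bonds break, C3-O4 and N7-C6, and both are ring bonds. No bond forms between atoms that are apart on the left. On the right, C3 has two neighbours, the methyl carbon and N9; N7 also has two, N9 and the furan carbon. One set of geometries, optimised at B3LYP-D3(BJ)/def2-SVP, serves both levels; reaction energies are differences between the separate, relaxed molecules of the two sides; electronic energies in the gas phase are used throughout. The reaction energy of this step is 45.9 kcal/mol at B3LYP-D3(BJ)/def2-SVP, 39.2 kcal/mol at B3LYP-D3(BJ)/def2-TZVP: a shift of -6.7 kcal/mol. In this class, with 111 steps counted, shifts run from -7.9 kcal/mol to -6.9 kcal/mol in eight cases of ten, with a median of -7.5 kcal/mol; among those counted, this step lies over that span. For a further step of this class, its reaction energy at B3LYP-D3(BJ)/def2-SVP less 7.5 kcal/mol stands for the one at B3LYP-D3(BJ)/def2-TZVP, usually to within 0.6 kcal/mol, that span's farthest reach from its median; the margin tells how well the one level can stand in for the other in this class, not how accurate either is. Worked on this step, 45.9 kcal/mol less 7.5 kcal/mol makes 38.4 kcal/mol; the calculation at B3LYP-D3(BJ)/def2-TZVP has 39.2 kcal/mol; the difference, 0.8 kcal/mol, is outside the margin.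

How often such an estimate holds was counted on some computed cases of the class; for further cases it may hold less often.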